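`NC(=O)/[C:2](=[CH:7]/[CH:4]=[CH2:6])[CH:3]=[CH2:9]`

What has to happen to C6-C9, C4-C7, C2-C3, C6-C4, C7-C2 and C3-C9 in `NC(=O)/[C:2](=[CH:7]/[CH:4]=[CH2:6])[CH:3]=[CH2:9]>>NC(=O)[C:2]1=[CH:3][CH2:9][CH2:6][CH:4]=[CH:7]1`?

As drawn, from left to right, this step is a 6 pi electrocyclic ring closure.

What is the reactant? The molecule `[CH2:6]=[CH:4]/[CH:7]=[C:2](\[CH:3]=[CH2:9])C(N)=O` holds an open chain of six carbon atoms, running C6, C4, C7, C2, C3, C9. Three double bonds lie along this chain: C6-C4, C7-C2 and C3-C9. C6 and C9 are its methylene ends. C4 and C3 stand on the same side of the C7-C2 double bond, as the drawn structure gives it.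

What sits at the reacting atoms? C2, an inner carbon of the chain, carries the primary amide group, the one substituent on the chain. C4, C7 and C3 each bear one hydrogen, and the two ends C6 and C9 bear two hydrogens each.

Which bonds change, and how? C6-C9 is the one new bond, and it joins the two ends of the chain. No bond breaks. C6-C4 drops to a single bond, C7-C2 drops to a single bond, and C3-C9 drops to a single bond. C4-C7 rises to a double bond, and C2-C3 rises to a double bond. Every hydrogen stays on its carbon, and the bonds of the amide group stand on no list of change.

What is new in the product? The molecule `NC(=O)[C:2]1=[CH:3][CH2:9][CH2:6][CH:4]=[CH:7]1` has a ring of six carbon atoms, closed by C6-C9, with C6 and C9 now two adjacent methylene groups. Its two double bonds are C4-C7 and C2-C3, and the amide group now stands on a carbon of the C2-C3 double bond.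

On geometries from B3LYP-D3(BJ)/def2-SVP throughout: electronic energies in the gas phase, with barriers from the reactant at its lowest located minimum.

27.3 kcal/mol at B3LYP/def2-SVP, 25.8 kcal/mol at B3LYP-D3(BJ)/def2-SVP: this step's barrier moves by -1.5 kcal/mol between the two. Its class, 171 steps computed alike, has a median of -1.5 kcal/mol for that change, with eight of ten from -3.3 kcal/mol to -1.0 kcal/mol: this step lies inside that span. For a next step of this class computed alike: add the class's median to the barrier at B3LYP/def2-SVP and allow for 1.8 kcal/mol: in eight of ten or more of these steps the sum lay that near the barrier at B3LYP-D3(BJ)/def2-SVP. For this step the sum is 25.8 kcal/mol and the barrier at B3LYP-D3(BJ)/def2-SVP 25.8 kcal/mol: 0.0 kcal/mol apart, within the allowance; without the median added the miss is 1.5 kcal/mol; this step is itself among the 171 steps counted.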